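Which bonds have to be made and broken in `[CH3:4][OH:7].c1coc(C[CH:8]=[O:3])c1>>[CH2:4]=[O:7].c1coc(C[CH2:8][OH:3])c1`, and what does each reacting atom bear?

As drawn, from left to right, this step is an uncatalysed transfer of two hydrogens from an alcohol to a carbonyl group.

Two bonds form, H4-C8 and H7-O3, and two bonds break, H4-C4 and O7-H7. Two further bonds change their order: C4-O7 rises to a double bond, and C8-O3 drops to a single bond.

Take the molecules one at a time. The one on the left, `[CH3:4][OH:7]`, is methanol. C4 is its only carbon; it bears three hydrogens, H4 among them, and a single bond to O7. O7 bears H7 and is otherwise bonded to C4 alone. The two hydrogens that change partners therefore start on two neighbouring atoms, H4 on C4 and H7 on O7.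

The other molecule, `[O:3]=[CH:8]Cc1ccco1`, is an aldehyde. C8 is its carbonyl carbon: it has a double bond to O3, one hydrogen, and a bond to a methylene carbon. O3 is bonded to C8 alone. The methylene carbon links C8 to a furan ring, a five-membered ring of four carbons and one oxygen, and it is attached at a ring carbon next to the ring oxygen. The ring and the methylene link appear unchanged on both sides of the equation.

Between the heavy atoms of the two molecules, the drawn structures show no new bond: C4 and C8 remain unconnected, as do O7 and O3.

On the right stand formaldehyde, `[CH2:4]=[O:7]`, whose C4 now bears two hydrogens and a double bond to O7, and the alcohol `[OH:3][CH2:8]Cc1ccco1`, whose C8 now bears two hydrogens, the former H4 among them, and whose O3 bears the former H7 as a new hydroxyl group.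

B3LYP-D3(BJ)/def2-SVP for energies, geometries and harmonic frequencies alike, ideal gases at 298.15 K and 1 atm each; in this class two molecules meet at the saddle point, and barriers count from the separated molecules. Added here are the changes in zero-point energy and thermal enthalpy and the entropy term, which is minus the temperature times the change in entropy. 20.4 kcal/mol in electronic energy, 30.0 kcal/mol in free energy: a correction of +9.6 kcal/mol. The entropy term alone comes to +12.8 kcal/mol: at the saddle point two molecules move as one unit, and free motion has turned into vibration. 91 reactions of the class are counted: their median correction is +9.7 kcal/mol, and four of five run from +8.9 kcal/mol to +10.4 kcal/mol; here it lies inside that range. What to try on a further reaction of the class: add 9.7 kcal/mol, allow a margin of 0.8 kcal/mol; at least four cases in five stayed inside that. Here: 20.4 kcal/mol plus 9.7 kcal/mol makes 30.1 kcal/mol, against 30.0 kcal/mol computed: 0.1 kcal/mol apart, inside the margin.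

How often such an estimate holds was counted on some computed cases of the class; for further cases it may hold less often.

B3LYP-D3(BJ)/def2-SVP puts this step's electronic barrier too low: on the same geometries ωB97M-V/def2-TZVP gives 28.7 kcal/mol.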